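In the reactant of `C/[CH:2]=[N+:6](\[C:7]#N)[NH-:5]>>C/[CH:2]=[N:6]/[NH:5][C:7]#N`, three groups sit on one nitrogen, N6: the ethylidene unit, joined through C2, which carries a methyl group and one hydrogen; the cyano group, joined through C7; and a second nitrogen, N5, which carries one hydrogen. What is called its class here: steps of two public data sets, computed anew, whose bonds form, break and change in order between the same elements and in the same pattern as this one's.

The reactant is an azomethine imine, an open chain with a cyano group on its central nitrogen. It is drawn with a formal positive charge on N6 and a formal negative charge on the neighbouring N5, and the molecule as a whole is neutral. Reactant and product are isomers, and the step is the rearrangement of one molecule with no second partner. One bond breaks and one forms, and both belong to the same carbon: N6-C7 breaks, and N5-C7 forms in the same step. The cyano group therefore passes from one nitrogen to its neighbour, and the bond between these two nitrogens stands as a single bond in both drawings. C7 keeps its triple bond to the nitrile nitrogen. The hydrogen on N5 stays on N5, and C2 keeps its methyl group and its hydrogen. C2-N6 is drawn as a double bond on both sides of the arrow. Neither drawn structure contains a ring. The product is the cyano-substituted hydrazone of acetaldehyde: N5 now bears the cyano group and its hydrogen, N6 bears only C2 and N5, and both formal charges are gone.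

Both barriers are electronic energies in the gas phase, counted from the minimum at the reactant end of the path, on geometries from B3LYP-D3(BJ)/def2-SVP. This step's barrier is 31.9 kcal/mol at B3LYP/def2-SVP and 32.5 kcal/mol at B3LYP-D3(BJ)/def2-SVP: it moves by +0.6 kcal/mol. Over 59 steps of the class, computed alike, that change has a median of +0.3 kcal/mol; its middle eight tenths run from -0.6 kcal/mol to +0.7 kcal/mol: this step lies inside that span. The class's median move, +0.3 kcal/mol, is small: what counts on a next step of this class computed alike is the allowance: the barrier at B3LYP/def2-SVP with the median added came within 0.9 kcal/mol of the barrier at B3LYP-D3(BJ)/def2-SVP in eight of ten or more of these steps. This step's own sum, 32.2 kcal/mol, misses its barrier at B3LYP-D3(BJ)/def2-SVP by 0.3 kcal/mol: within the allowance; with nothing added the two barriers lie 0.6 kcal/mol apart; this step is one of the 59 steps counted.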